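The bonds that have to be made and broken, named by their atom labels, stand in the reaction as drawn: `COC(OC)[C:5]#[N+:4][N-:1][C:8](OC)=[O:3]>>COC(OC)[c:5]1[o:3][c:8](OC)[n:1][n:4]1`. As drawn, from left to right, this step is a ring closure of an N-acyl nitrile imine to a 1,3,4-oxadiazole. The ring closes through the carbonyl oxygen of the alkoxycarbonyl group on nitrogen, not through that group's alkoxy oxygen. The reactant is an open-chain molecule with two formal charges, a positive one on N4 and a negative one on N1. C5 is the carbon of the nitrile imine unit and carries a dimethoxymethyl group. O3 is the carbonyl oxygen of the group on N1, and C8, the carbon of that carbonyl, carries a methoxy group. The product is an uncharged molecule built on a five-membered ring that contains two nitrogen atoms and one oxygen atom. The one new bond on the product side is C5-O3, which joins the carbon of the nitrile imine unit to the carbonyl oxygen. No link between two atoms is gone in the drawing; what is lost is bond multiplicity. C8-O3, a double bond in the reactant, drops to a single bond. N1-C8, a single bond in the reactant, rises to a double bond. C5-N4 is drawn as a triple bond in the reactant, and it is a double bond when the product is written with alternating single and double ring bonds. The class is one in which one molecule becomes another; geometries, harmonic frequencies and energies are all computed at B3LYP-D3(BJ)/def2-SVP in the gas phase; the two reaction energies told here are taken between the reactant and the product, each at its lowest located minimum, as the product side's energy less the reactant side's. A correction of +1.5 kcal/mol leads from this step's reaction energy of -22.6 kcal/mol in electronic energy to -21.1 kcal/mol with zero-point energy. Every vibration keeps some energy even at absolute zero, its zero-point energy; as many molecules leave as entered, and what changes is how stiff the vibrations are. For the 14,077 computed steps of whatever class in which one molecule becomes another, the largest with 26 non-hydrogen atoms, the median correction is 0.0 kcal/mol, four in five from -0.9 kcal/mol to +1.8 kcal/mol; where no class is known, nothing is added to the electronic reaction energy; keep a margin of 1.8 kcal/mol. Narrowed to this class (134 counted steps) the median correction is +1.6 kcal/mol and four in five fall between +1.5 kcal/mol and +1.9 kcal/mol; this step lies at the lower end of that range. For a further step of the class: add 1.6 kcal/mol to its electronic reaction energy to obtain the one with zero-point energy; margin 0.3 kcal/mol, as far as that range reaches from the median; the margins told here describe the correction's spread, not the reaction energy's accuracy. This step by the coarser rule: -22.6 kcal/mol unchanged, against -21.1 kcal/mol from the calculation, a gap of 1.5 kcal/mol, inside that rule's margin of 1.8 kcal/mol. With the class's median instead, -22.6 kcal/mol plus 1.6 kcal/mol makes -21.0 kcal/mol, 0.1 kcal/mol away from the computed -21.1 kcal/mol, inside the class's margin of 0.3 kcal/mol; here the class's rule comes nearer. With the geometries unchanged, a better level, ωB97M-V/def2-TZVP, gives this step an electronic reaction energy of -31.4 kcal/mol.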